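Start with what you can read straight off the drawing: `CO[C@:6]12[CH:2]=[CH:5][C@H:8]([C:11](=O)[O:10]1)[CH:4]=[C:3]2SC>>CO[c:6]1[cH:2][cH:5][cH:8][cH:4][c:3]1SC.O=[C:11]=[O:10]`. Which groups sit on the reacting atoms, and which sit next to them? C6 carries a methoxy group, and it is also bonded to C2, C3 and O10, so this one carbon holds two oxygens. Right next to it, C3 carries a methylthio group, attached through sulfur. C8 carries a hydrogen and is bonded to C4, C5 and C11. C2, C4 and C5 each carry a hydrogen too. C11 is a carbonyl carbon, with its doubly bonded oxygen, and it has a single bond to O10.

What is the shape of the reactant, `CO[C@@:6]12[CH:2]=[CH:5][C@@H:8]([CH:4]=[C:3]1SC)[C:11](=O)[O:10]2`? You have two bridgeheads, C6 and C8, joined by three bridges of two atoms each. One bridge is C2 and C5, joined by a double bond. The second is C3 and C4, also joined by a double bond. The third is the ester bridge, O10 and C11. On the right-hand side you find `COc1ccccc1SC`, a benzene ring with the methoxy and methylthio groups on neighbouring carbons, and `O=C=O`, carbon dioxide.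

The step drawn here, read from left to right, is a retro-Diels-Alder loss of carbon dioxide from the bicyclic adduct of a 2-pyrone and an alkyne.

So what has to happen? Two bonds break: C8-C11 and C6-O10. These are the two links that tie the ester bridge to the bridgeheads. Once both are cut, what leaves? C11 and O10 leave with the carbonyl oxygen as carbon dioxide, and O10-C11 rises to a double bond. No bond forms between atoms that were apart in the reactant.

And what stays behind? The ring of C6, C2, C5, C8, C4 and C3 stays, and it is now the benzene ring. C8-C5, C8-C4, C2-C6 and C6-C3 each gain double-bond character. C5-C2 and C4-C3, the two drawn double bonds of the reactant, become bonds of that benzene ring. Where do the groups end up? The methoxy group stays on C6 and the methylthio group stays on C3, and the hydrogens stay on C2, C5, C8 and C4.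

A bond's progress is the share made of its change in Wiberg bond order from end to end of the path; the energies, electronic, in the gas phase, at B3LYP-D3(BJ)/def2-SVP, count from the minimum at the reactant end of the path. 8.9 kcal/mol is the barrier, -51.1 kcal/mol the reaction energy. At the saddle point C8-C11 measures 1.67 Å (bond order 0.73) and C6-O10 measures 1.94 Å (bond order 0.40). There the two breaking bonds have come 36% of their way on the mean; in its class, 372 steps computed alike, the median is 39% and eight of ten lie between 36% and 41%: this step lies at the lower edge of that span, within a point of its end. Cut in two at their median reaction energy, -53.4 kcal/mol, these steps stand so: the more downhill half has its saddle points at a median of 39%, the other half at 39%: within a point of each other: in this class the two halves do not part; this step is of the less downhill half. Three classes computed alike, in the order of their median reaction energies, each with that median and with the median of how far the bonds have come at its saddle points: this step's own class, 372 steps: -53.4 kcal/mol, 39%; 53 steps of the kind a [2+2] cycloaddition of a ketene with an alkene to a cyclobutanone: -28.4 kcal/mol, 41%; 328 steps of the kind a loss of dinitrogen from a 2,5-disubstituted tetrazole to a nitrile imine: +20.2 kcal/mol, 68%. Over the steps of this step's class the bond in C8-C11's place is the further along at the saddle point in 0 of every 100, the one in C6-O10's place in 83; in 17 the two are level or no call can be made; in this step C6-O10 is the further along. On a next step of this step's class allow for 3 points to either side of the class's median: eight of ten or more of its steps lie within that. On the same geometries the more reliable ωB97M-V/def2-TZVP gives this step a barrier of 13.1 kcal/mol and a reaction energy of -44.1 kcal/mol. At ωB97M-V/def2-TZVP the median reaction energy for this step's class would be about -48 kcal/mol in place of -53.4 kcal/mol.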